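Look at the single change before anything else. In `[CH2-:7]/[N+:1](C)=[CH:5]\C#N` the carbon C5 carries a cyano group; in `[CH2-:7]/[N+:1](C)=[CH:5]\C` the same carbon carries a methyl group. The other partner, `C[C:4]#[C:3]Br`, is the same in both cases, and so is everything else in the ylide: the methyl group on N1 and the methylene end C7. Where does the varied group sit relative to the reacting atoms? Directly on one of them. C5 is the atom that joins C3 of the alkyne, where the C5-C3 bond forms, while at the other end of the ylide the C7-C4 bond forms. Written out for the cyano member, the step is `C/[N+:1]([CH2-:7])=[CH:5]/C#N.C[C:4]#[C:3]Br>>C[N:1]1[CH2:7][C:4](C)=[C:3](Br)[C@H:5]1C#N`. The product is a ring of five atoms as drawn, with the bromine on C3 and the methyl group on C4.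

You now have three questions. How high is each barrier? What do the two new bonds look like at each saddle point? Where does each step end?

A word on conventions comes in here: unless something else is named, an energy here is an electronic energy at ωB97M-V/def2-TZVP on geometries from B3LYP-D3(BJ)/def2-SVP in the gas phase, and a barrier is counted from the complex of the two partners. On the barriers, the calculation finds that going from the cyano member to the methyl member lowers the barrier in electronic energy above the complex of the two partners at ωB97M-V/def2-TZVP//B3LYP-D3(BJ)/def2-SVP in the gas phase by 4.9 kcal/mol, from 11.1 kcal/mol to 6.2 kcal/mol.

Now turn to the transition states, and judge for yourself what you see. One more convention is needed: bond orders are Wiberg bond orders in the IAO basis, at B3LYP-D3(BJ)/def2-SVP. As for the position along the path, the transition state is early in both members. The group stands on C5. The bond to ask about at this point is C5-C3, and with it comes a general statement: the two members are about the same in the C5-C3 distance, the mean share of their change in bond order that the two forming bonds have made and the synchronicity, all at the transition state. Which bond is further along within each member? In the cyano case, C7-C4 and C5-C3 are about equally far along at the transition state of the cyano member; in the methyl case, C5-C3 and C7-C4 are about equally far along at the transition state of the methyl member.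

That leaves the bond at the far end of the ylide from the varied group, C7-C4. How long is it? Within one structure, C7-C4 at the transition state of the cyano member, 2.45 Å, is shorter than C5-C3, 2.50 Å. Within the other, C5-C3 at the transition state of the methyl member, 2.50 Å, is shorter than C7-C4, 2.68 Å. Set side by side across the pair, C7-C4 at the transition state of the cyano member, 2.45 Å, is shorter than that bond at the transition state of the methyl member, 2.68 Å.

Where does each step end? In the computed energies, the reaction energy in electronic energy between the minima at the two ends of the path at ωB97M-V/def2-TZVP//B3LYP-D3(BJ)/def2-SVP in the gas phase for the methyl member, -87.8 kcal/mol, is lower than that for the cyano member, -75.1 kcal/mol.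

And the C7-C4 distance at the transition state, set against the barrier?

In this pair the lower barrier in electronic energy above the complex of the two partners at ωB97M-V/def2-TZVP//B3LYP-D3(BJ)/def2-SVP in the gas phase goes with the longer C7-C4 distance at the transition state.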